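Look at what sits on the reacting atoms in this drawing: `CCC[CH2:1][S:7][S@@:3](C)=[O:9]>>CCC[CH:1]=[S:7].C[S:3][OH:9]`. As drawn, from left to right, this step is a syn elimination of a thiosulfinate over five centres, giving a thiocarbonyl compound and a sulfenic acid. What is attached where? C1 is a methylene carbon at the end of a propyl chain, and it carries H1 and S7. S7 has two neighbours, C1 and S3. S3 bears a methyl group and O9, and it is the stereocentre of the reactant. Which bonds change? H1 passes from C1 to O9, so the H1-C1 bond breaks and the H1-O9 bond forms. The S7-S3 bond breaks as well. C1-S7 rises to a double bond in the thiocarbonyl product, and S3-O9 drops to a single bond in the sulfenic acid. At the saddle point the reacting atoms form a ring of five atoms. Every structure stays as optimised in the gas phase; a solvent model changes the energy alone; every barrier is taken from the reactant at its lowest located minimum; the level is B3LYP-D3(BJ)/def2-SVP throughout, and the kind of energy is electronic. This step's barrier is 18.0 kcal/mol in the gas phase and 19.0 kcal/mol in a conductor-like polarizable continuum model of acetonitrile: a change of +1.0 kcal/mol. With 89 steps of this class counted, the same change of medium shifts the barrier by +0.9 kcal/mol in the median, and by +0.1 kcal/mol to +1.5 kcal/mol in eight of ten; this step is one of the counted; it lies within that span. Should a further step of the class come up, its barrier in the gas phase plus 0.9 kcal/mol stands for the one in the conductor-like model of acetonitrile, plus or minus 0.8 kcal/mol, the span's greatest distance from the median; that margin is on the change of medium alone; at 0.8 kcal/mol the margin is over half of the median's 0.9 kcal/mol: the rule says which way the barrier shifts rather than how far. Carried out on this step, the rule gives 18.0 kcal/mol plus 0.9 kcal/mol, that is 18.9 kcal/mol, beside 19.0 kcal/mol computed in the conductor-like model of acetonitrile, so that 0.1 kcal/mol lies between the two, inside the margin; without the 0.9 kcal/mol of the rule the gap is 1.0 kcal/mol. Oxidised sulfur needs a larger basis than def2-SVP. With the geometries unchanged, a better level, ωB97M-V/def2-TZVP, gives this step a gas-phase barrier of 27.6 kcal/mol.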